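For the reaction `Cl[c:9]1o[cH:2][cH:3][cH:8]1.COC(OC)[CH:1]=[O:4]>>COC(OC)[C@H:1]1[C@@H:2]2O[C@@:9](Cl)([CH:8]=[CH:3]2)[O:4]1` and its 2-chlorophenyl counterpart `Cl[c:9]1o[cH:2][cH:3][cH:8]1.Clc1ccccc1[CH:1]=[O:4]>>Clc1ccccc1[C@@H:1]1[C@H:2]2O[C@:9](Cl)([CH:8]=[CH:3]2)[O:4]1`, what does the group on C1 of the aldehyde do to the barrier and to the transition state?

The drawn structures settle the setting. The furan carries chlorine on C9, and C9 and C2 are the two ring carbons bonded to the ring oxygen. C2, C3 and C8 each carry hydrogen. The aldehyde brings C1 and O4, joined by the carbonyl double bond. The one change sits directly on C1, an atom that takes on a new bond. In one member C1 bears the dimethoxymethyl group, a saturated carbon with two methoxy oxygens. In the other it bears a benzene ring with chlorine on the position next to the point of attachment. Two bonds form, C2-C1 and C9-O4. C1-O4, C2-C3 and C8-C9 each drop to a single bond, and C3-C8 rises to a double bond. In the product C9 bears chlorine, the ring oxygen and O4. The reacting atoms form a ring of six atoms at a transition state that is endo in both members.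

The forecaster reasoned that whatever keeps the carbonyl carbon strongly electrophilic should lower the barrier. The forecaster argued that the aryl aldehyde would be stabilized by conjugation with its ring and would give part of that up on the way to the transition state. It reasoned that the dimethoxymethyl aldehyde would have no such conjugation to sacrifice. It thought that the two alkoxy oxygens would pull electron density away inductively and keep C1 electrophilic. The forecaster concluded that the dimethoxymethyl member would have the lower barrier, and it guessed the size of the gap.

Unless the sentence names something else, read every energy as electronic energy at ωB97M-V/def2-TZVP on geometries from B3LYP-D3(BJ)/def2-SVP in the gas phase and every barrier as measured from the separated molecules. The blind forecast that the dimethoxymethyl member would have the lower barrier holds: the barrier in electronic energy above the separated molecules at ωB97M-V/def2-TZVP//B3LYP-D3(BJ)/def2-SVP in the gas phase for the dimethoxymethyl member, 19.6 kcal/mol, is lower than that for the 2-chlorophenyl member, 21.3 kcal/mol. On the size of the gap, the blind forecast of 2.0 kcal/mol for the gap by which the dimethoxymethyl member would lie below the other, both barriers taken in electronic energy above the separated molecules at ωB97M-V/def2-TZVP//B3LYP-D3(BJ)/def2-SVP in the gas phase, came out 0.3 kcal/mol too large, which counts as a hit. Stated from one member to the other, the barrier in electronic energy above the separated molecules at ωB97M-V/def2-TZVP//B3LYP-D3(BJ)/def2-SVP in the gas phase of the dimethoxymethyl member lies 1.7 kcal/mol below that of the 2-chlorophenyl member.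

Now the two transition states, one bond at a time. The changed group stands on C1. The next bond to ask about is C2-C1. C2-C1 at the transition state of the 2-chlorophenyl member, 1.87 Å, is longer than that bond at the transition state of the dimethoxymethyl member, 1.83 Å. The other forming bond is C9-O4, at the carbon that bears chlorine. C9-O4 at the transition state of the dimethoxymethyl member, 2.06 Å, is longer than that bond at the transition state of the 2-chlorophenyl member, 1.98 Å.

How far have these bonds come? By bond order is meant the Wiberg bond order in the IAO basis, at B3LYP-D3(BJ)/def2-SVP. The mean share of their change in bond order that the two forming bonds have made at the transition state of the 2-chlorophenyl member, 52%, and that at the transition state of the dimethoxymethyl member, 49%, are about the same. Within each member, at the transition state of the 2-chlorophenyl member, C2-C1 is further along than C9-O4, and at the transition state of the dimethoxymethyl member, C9-O4 is less advanced than C2-C1. As for how evenly the two bonds change, the synchronicity at the transition state of the dimethoxymethyl member, 0.71, is smaller than that at the transition state of the 2-chlorophenyl member, 0.78. Along the path, the transition state is central in both members.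

Where does the step end? The reaction energy in electronic energy between the separate, relaxed molecules of the two sides at ωB97M-V/def2-TZVP//B3LYP-D3(BJ)/def2-SVP in the gas phase for the 2-chlorophenyl member, -1.1 kcal/mol, is higher than that for the dimethoxymethyl member, -4.7 kcal/mol. Taken from the method of the geometries, the barrier in electronic energy above the separated molecules at B3LYP-D3(BJ)/def2-SVP in the gas phase for the dimethoxymethyl member, 18.0 kcal/mol, is lower than that for the 2-chlorophenyl member, 20.7 kcal/mol.

And the C9-O4 distance at the transition state: does it go along with the barrier in this pair?

In this pair the lower barrier in electronic energy above the separated molecules at ωB97M-V/def2-TZVP//B3LYP-D3(BJ)/def2-SVP in the gas phase goes with the longer C9-O4 distance at the transition state.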